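`C=C[N:8]=[N+:4]=[N-:7].COC(=O)C[C:5]#[C:9]C>>C=C[n:8]1[n:4][n:7][c:5](CC(=O)OC)[c:9]1C`

`CC[N:8]=[N+:4]=[N-:7].COC(=O)C[C:5]#[C:9]C>>CC[n:8]1[n:4][n:7][c:5](CC(=O)OC)[c:9]1C`

Taken from left to right as drawn, the one reaction is a 1,3-dipolar cycloaddition of an azide to an alkyne and so is the other.

The single change between the two sits on N8: the vinyl member has a vinyl group there, the ethyl member an ethyl group. Each group has two carbons, joined by a double bond in vinyl and by a single bond in ethyl. On the left-hand side of each reaction stand two molecules. One is the organic azide, a chain of the three nitrogens N8, N4 and N7, with a formal plus on N4 and a formal minus on N7. The other, common to both members, is an alkyne with a triple bond between C5 and C9; C9 carries a methyl group, and C5 carries a methylene bearing the methyl ester. On the right-hand side stands one molecule, with a five-membered triazole ring made of N8, N4, N7, C5 and C9. It has two new bonds, N8-C9 and N7-C5. The triple bond between C5 and C9 is gone, as are the drawn double bonds N8-N4 and N4-N7 and both formal charges; these three pairs of atoms are now neighbours in the ring. The changed group stands directly on N8, an atom with a new bond: at the end of the azide chain on the left-hand side, on a ring nitrogen on the right-hand side.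

The same structures, optimised at B3LYP-D3(BJ)/def2-SVP, are used for both kinds of energy, and the harmonic frequencies come from that level; one definition serves both members: right-hand side less left-hand side, taken between the separate, relaxed molecules of the two sides; lower means further towards the negative; at 1.0 kcal/mol or less apart, two reaction energies are too close to call; neither the level nor the medium changes: each number is a reaction energy at B3LYP-D3(BJ)/def2-SVP in the gas phase; free energy is meant at 298.15 K, with each molecule as an ideal gas at 1 atm; a product that is one molecule has less free motion than the two reactants had, and only the free energy counts that loss of entropy.

In electronic energy the reaction energy of the vinyl member is -73.0 kcal/mol and that of the ethyl member -76.7 kcal/mol, so that the ethyl member lies 3.7 kcal/mol lower.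

The reaction energies in free energy are -53.8 kcal/mol (the vinyl member) and -56.9 kcal/mol (the ethyl member): a difference of 3.1 kcal/mol, and the ethyl member lies lower.

The ethyl member's reaction energy less the vinyl member's equals the energy of an exchange on paper, in which the ethyl member's reaction runs forwards and the vinyl member's backwards.

From electronic energy to free energy, +19.2 kcal/mol is the shift of the vinyl member's reaction energy and +19.8 kcal/mol that of the ethyl member's: the difference goes from -3.7 kcal/mol to -3.1 kcal/mol, a change of 0.6 kcal/mol.

Within the class (420 counted pairs from 327 reactions), the median shift of a reaction energy is 18.2 kcal/mol in size, the median change of a difference 0.4 kcal/mol; eight in ten differences change by 0.8 kcal/mol or less; ranking is possible in electronic energy for 264 pairs: in free energy the ranking comes out the same in 225, opposite in none, too close to call in 39; this pair is part of that count.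

If the pair is a new one of this class, no correction is applied: the difference in electronic energy is taken over in free energy, and eight times out of ten that misses by 0.8 kcal/mol or less; of the 264 ranked pairs the ranking survives in 225; single reaction energies are shifted at least twice as much, 18.2 kcal/mol against 0.4 kcal/mol in the median; the 0.8 kcal/mol reflects how the differences scatter, not how accurate the harmonic treatment is.

Held against that rule, this pair's difference changes by 0.6 kcal/mol, within the rule's 0.8 kcal/mol; and the ethyl member keeps the lower reaction energy from electronic energy to free energy.

How often such an estimate holds was counted on some computed cases of the class; for further cases it may hold less often.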